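Let us start with what the forecaster could see, and what not. It saw the drawn molecules, `[O-:9]O` and `C[CH:3](C)[Cl:5]`, the products `C[CH:3](C)[O:9]O` and `[Cl-:5]`, and the list of bonds that change. It saw nothing of the calculation. You can read the same things off the drawing yourself. O9 carries the formal negative charge and is bonded to a second oxygen. C3 bears two methyl groups, one hydrogen and Cl5. The bond O9-C3 forms, and the bond C3-Cl5 breaks. To fix the names for what comes: partner A is `[O-:9]O`, which bears O9, and partner B is `C[CH:3](C)[Cl:5]`, which bears C3 and Cl5.

How did the forecaster get from there to a barrier? The forecaster reasoned that the neighbouring oxygen pushes up the lone pairs on the attacking oxygen, so that the anion should attack readily. It thought of chloride as a reasonable leaving group, and it expected the polar medium to support the charge on both sides of the path. Against this, the forecaster argued that the two methyl groups would get in the way of an approach from the side opposite the chlorine. It also reasoned that the medium would look after the small oxygen anion quite well, so that freeing it on the way to carbon should cost energy. Weighing the two sides, the forecaster concluded that the barrier would be a moderate one.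

And the geometry? The forecaster pictured both partial bonds as stretched beyond their normal lengths. It reasoned that neither bond should be dominant, since the attacking anion was thought to be strong and the leaving group competent. The transition state was therefore expected to be central.

Now to the calculation. Where does the oxygen stand at the saddle point? The optimised structure has an O9-C3 distance of 2.44 Å at the transition state. On this length, the forecast of 2.02 Å for O9-C3 came out 0.42 Å too short. For scale, the finished bond shows an O9-C3 distance of 1.44 Å at the product end of the path.

What about the bond to chlorine? It starts from a C3-Cl5 distance of 1.87 Å at the reactant end of the path, and the saddle point shows a C3-Cl5 distance of 2.28 Å at the transition state. The forecast of 2.32 Å for C3-Cl5 came out 0.04 Å too long, which counts as a hit. The three reacting atoms make an angle O9-C3-Cl5 of 159° at the transition state, and the structure has a single imaginary frequency of 370i cm-1.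

How high is the climb? You need a convention for the energies here: the level is ωB97M-V/def2-TZVP//B3LYP-D3(BJ)/ma-def2-SVP (with p functions on hydrogen) in a conductor-like polarizable continuum model of acetonitrile and the energies are given in electronic energy, unless something else is named; a barrier is counted from the separated molecules; the geometries were optimised in that medium too. You can split the cost between the two molecules, and the electronic distortion energy of partner B at B3LYP-D3(BJ)/ma-def2-SVP (with p functions on hydrogen) in a conductor-like polarizable continuum model of acetonitrile, 11.6 kcal/mol, is larger than that of partner A, 0.2 kcal/mol. Set against that stands an electronic interaction energy of -4.4 kcal/mol between the two distorted partners at the transition state at B3LYP-D3(BJ)/ma-def2-SVP (with p functions on hydrogen) in a conductor-like polarizable continuum model of acetonitrile. At the level of the geometries, the computed result is a 7.3 kcal/mol barrier in electronic energy above the separated molecules at B3LYP-D3(BJ)/ma-def2-SVP (with p functions on hydrogen) in a conductor-like polarizable continuum model of acetonitrile. The single-point refinement on those geometries yields a 9.3 kcal/mol barrier in electronic energy above the separated molecules at ωB97M-V/def2-TZVP//B3LYP-D3(BJ)/ma-def2-SVP (with p functions on hydrogen) in a conductor-like polarizable continuum model of acetonitrile. As to this height, the blind forecast of 22.0 kcal/mol for the barrier in electronic energy above the separated molecules at ωB97M-V/def2-TZVP//B3LYP-D3(BJ)/ma-def2-SVP (with p functions on hydrogen) in a conductor-like polarizable continuum model of acetonitrile came out 12.7 kcal/mol too high. The step as a whole comes with a -44.0 kcal/mol reaction energy in electronic energy between the separate, relaxed molecules of the two sides at ωB97M-V/def2-TZVP//B3LYP-D3(BJ)/ma-def2-SVP (with p functions on hydrogen) in a conductor-like polarizable continuum model of acetonitrile.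

How far have the two bonds come at the top? A word on the bookkeeping before you look: charges are IAO charges and bond orders are Wiberg bond orders in the IAO basis, at B3LYP-D3(BJ)/ma-def2-SVP (with p functions on hydrogen). In these terms the saddle point carries an O9-C3 bond order of 0.19 at the transition state and a C3-Cl5 bond order of 0.50. Counted as progress, O9-C3 has made 21% of its change in bond order, and C3-Cl5 has made 44% of its change in bond order. Over both bonds, the two forming and breaking bonds have made 32% of their change in bond order on average. That brings you to the place of the saddle point along the path: the blind forecast that the transition state would be central does not hold: the saddle point is early.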